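`C[CH:3]=[CH2:6].C#C[C:8](C)=[CH2:4]`

Six atoms make up the ring in which every bond of this reaction changes: C3, H3, C8, C4, H6 and C6. Two of its members, C3 and C6, are the doubly bonded carbons of `C=CC`, written with labels as `C[CH:3]=[CH2:6]`. Two others, C8 and C4, are the doubly bonded carbons of `C#CC(=C)C`, written with labels as `C#C[C:8](C)=[CH2:4]`; C8 carries both a methyl and an ethynyl group, and C4 is a methylene end. The remaining two members are the hydrogens that pass from one molecule to the other. In the drawn structures C3-H3 breaks and C6-H6 breaks, while C8-H3 forms and H6-C4 forms. The carbon-carbon link C3-C6 goes from double to triple, giving `C#CC`. The link C8-C4 drops to a single bond, giving `C#CC(C)C`. The ethynyl group of the second partner is drawn unchanged on both sides.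

The structures leave several matters open. Where along the path does the transition state lie? How far has each hydrogen come there, judged both by the bond it leaves and by the bond it makes? Does the path pass through one stage or through several? How high is the barrier?

Two conventions are needed for what comes next. For the energies, unless something else is named, an energy here is an electronic energy at B3LYP-D3(BJ)/def2-SVP in the gas phase, and a barrier is counted from the complex of the two partners. For the bonds, bond orders are Wiberg bond orders in the IAO basis.

At the reactant end of the path, the things to look at are the two carbon-hydrogen bonds of the propene partner and the gaps that separate H3 from C8 and H6 from C4. In the calculation, 2% into the stretch of the path in which the bonds change, the electronic energy at B3LYP-D3(BJ)/def2-SVP in the gas phase stands at 21.7 kcal/mol above the complex of the two partners; H6-C4 is 1.96 Å long (bond order 0.05), C8-H3 is 1.81 Å long (0.05), C6-H6 is 1.09 Å long (0.91), C3-H3 is 1.08 Å long (0.88).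

The next thing to look at is the top of the profile. On its position, the transition state comes at 47% of the stretch of the path in which the bonds change, and judged by how far the bond changes have come, the transition state is central. Each hydrogen can then be examined in turn at that point. For H6, C6-H6 and H6-C4 are about equally far along at the transition state. For H3, at the transition state, C3-H3 and C8-H3 are about equally far along. As to the form of the profile, the path has a single stage. The computed height of the saddle point is a 56.9 kcal/mol barrier in electronic energy above the complex of the two partners at B3LYP-D3(BJ)/def2-SVP in the gas phase. A single-point energy on the same geometry yields a 62.8 kcal/mol barrier in electronic energy above the complex of the two partners at ωB97M-V/def2-TZVP//B3LYP-D3(BJ)/def2-SVP in the gas phase.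

What remains is the product end, where the same four contacts of H3 and H6 are inspected once again. At that end, 97% into the stretch of the path in which the bonds change, the electronic energy at B3LYP-D3(BJ)/def2-SVP in the gas phase stands at 33.9 kcal/mol above the complex of the two partners; H6-C4 is 1.10 Å long (bond order 0.92), C8-H3 is 1.10 Å long (0.84), C6-H6 is 1.99 Å long (0.04), C3-H3 is 1.82 Å long (0.06).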